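We start with what the forecaster had in front of it: the structures, the bonds that change, the level and the medium, and no number of the calculation. So let us put the step on the board as it saw it: `CCC(=O)[C:2]1=[CH:1][C:5](=O)[C:7](=[O:8])[O:9]1>>CCC(=O)[C:2]([CH:1]=[C:5]=O)=[O:9].[C-:7]#[O+:8]`. The step drawn here, read from left to right, is a loss of carbon monoxide from a furan-2,3-dione to an alpha-oxoketene.

What can we read off the drawing? The reactant has a five-membered ring. C7 sits between O9 and C5 and carries O8 as a carbonyl oxygen. C5 carries a carbonyl oxygen of its own, and the propanoyl group stands on C2. O9-C7 and C7-C5 break, so C7 and O8 leave as carbon monoxide. In what stays behind, O9-C2 rises to a double bond, C5-C1 rises to a double bond and C1-C2 drops to a single bond, while in the departing fragment C7-O8 rises to a triple bond. C1, C5 and the oxygen on C5 become the ketene end of the product.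

Now the forecast, told from the structures alone. The forecaster pictured the two breaking bonds stretching in one unequal motion. The forecaster reasoned that the lone pair of O9 could push O9-C7 apart, so O9-C7 should be somewhat more stretched than C7-C5 at the saddle point. It reasoned that neither bond could break fully before the other in a ring of this kind, so both should be stretched well beyond their starting lengths. The forecaster judged that the cost would lie in stretching two bonds at once. It thought the propanoyl group would lower the barrier a little. The forecaster assumed that the whole step would be roughly balanced in electronic energy, so the saddle point should sit near the middle of the path.

Let us take the geometry next. The path opens with O9-C7 measuring 1.39 Å at the reactant end of the path. At the saddle point the optimised structure has O9-C7 measuring 2.06 Å at the transition state. The forecast of 1.98 Å for O9-C7 came out 0.08 Å too short, which counts as a hit. The second breaking bond opens with C7-C5 measuring 1.56 Å at the reactant end of the path, and the saddle point has C7-C5 measuring 2.00 Å at the transition state. Concerning this second bond, the forecast of 1.88 Å for C7-C5 came out 0.12 Å too short, which counts as a hit.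

How high is the climb? Energies are given in electronic energy at ωB97M-V/def2-TZVP//B3LYP-D3(BJ)/def2-SVP in the gas phase, unless something else is named, and a barrier is counted from the minimum at the reactant end of the path. For the step on the board the calculation gives a barrier in electronic energy above the minimum at the reactant end of the path at ωB97M-V/def2-TZVP//B3LYP-D3(BJ)/def2-SVP in the gas phase that comes to 25.1 kcal/mol. The blind forecast of 31.0 kcal/mol for the barrier in electronic energy above the minimum at the reactant end of the path at ωB97M-V/def2-TZVP//B3LYP-D3(BJ)/def2-SVP in the gas phase came out 5.9 kcal/mol too high. The same path carries an 8.0 kcal/mol reaction energy in electronic energy between the minima at the two ends of the path at ωB97M-V/def2-TZVP//B3LYP-D3(BJ)/def2-SVP in the gas phase. At this level and between these minima, the step is more uphill than the rough balance that the forecaster assumed.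

Now the electrons. Bond orders are Wiberg bond orders in the IAO basis and charges are IAO charges, at B3LYP-D3(BJ)/def2-SVP. Around the ring the saddle point has O9-C2 with a bond order of 1.55 at the transition state, C5-C1 with a bond order of 1.40 and C1-C2 with a bond order of 1.26. The departing fragment has C7-O8 with a bond order of 2.39. For the charges we compare the two ends of the climb, atom by atom: -0.32 e on O9 at the reactant end of the path and -0.41 e on O9 at the transition state. At the carbon that departs we read 0.47 e on C7 at the reactant end of the path and 0.30 e on C7 at the transition state. Its neighbour in the ring has 0.30 e on C5 at the reactant end of the path and 0.42 e on C5 at the transition state.

How far along is the saddle point? We look at the two breaking bonds, with O9-C7 with a bond order of 0.26 and C7-C5 with a bond order of 0.42. O9-C7 has made 75% of its change in bond order. C7-C5 has made 52% of its change in bond order. The path has a single stage, and along the path O9-C7 changes before C7-C5. The two breaking bonds have made 63% of their change in bond order on average at the transition state. The blind forecast that the transition state would be central does not hold: the saddle point is late.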